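In `CC(C)/[CH:4]=[S+:5]/[O-:2].C[C:7](C)=[CH:9]CC#N>>CC(C)[C@@H:4]1[S:5][O:2][C@@H:9](CC#N)[C:7]1(C)C`, an isopropyl group and one hydrogen sit on C4, and C4 is drawn doubly bonded to S5, which carries O2. S5 bears a formal positive charge and O2 a formal negative charge, and the chain of these three atoms ends in O2 on one side and C4 on the other. The other reactant, `C[C:7](C)=[CH:9]CC#N`, is an alkene whose double bond joins C7 to C9. C7 carries two methyl groups and no hydrogen. C9 carries one hydrogen and a methylene group, and that methylene group bears the cyano group. The cyano group holds no labelled atom, and it stands unchanged in the product.

The product, `CC(C)[C@@H:4]1[S:5][O:2][C@@H:9](CC#N)[C:7]1(C)C`, pairs the ends of the chain with the ends of the alkene: C4 is bonded to C7, and O2 is bonded to C9. C4-C7 is a new bond, and O2-C9 is a new bond. C4-S5 drops to a single bond, and C7-C9 drops to a single bond. The ring of the product runs from C4 through S5, O2, C9 and C7 back to C4, so it holds five atoms, one sulfur, one oxygen and three carbons. S5 has two bonds in the product, and neither S5 nor O2 bears a formal charge there. In that ring C4, with its isopropyl group, stands next to C7, with its two methyl groups, and C7 stands next to C9, with its cyano-bearing methylene group. C4 and C9 are both drawn as stereocentres. Both new bonds belong to one step, and at its transition state the reacting atoms form a ring of five atoms, with the shape exo. The drawings establish which atoms end up bonded; the height of the step lies outside what they show.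

No structure was relaxed in a solvent: each number there rests on single points at the gas-phase geometries and is set against the gas phase; energies are electronic, at B3LYP-D3(BJ)/def2-SVP, the barrier counted from the complex of the two partners; 0.5 kcal/mol or less counts as about the same. For this step the calculation gives a barrier of 18.0 kcal/mol in the gas phase. In acetonitrile the conductor-like model raises the barrier by 0.4 kcal/mol and SMD leaves it unchanged to the tenth of a kcal/mol: both count as about the same as in the gas phase. In toluene the conductor-like model raises the barrier by 0.2 kcal/mol and SMD raises it by 0.2 kcal/mol: both count as about the same as in the gas phase. Acetonitrile and toluene leave the barrier about where the other does, 0.2 kcal/mol apart, both in the conductor-like model.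

The charges are IAO charges. The labelled atoms are C4, S5 and O2 of the sulfur-bearing reactant and C7 and C9 of the alkene, and at them C4-C7 and O2-C9 form while C4-S5 and C7-C9 drop to a single bond. Signs aside, the labelled atoms bear 0.58 e less charge at the transition state than at the reactant end of the path. In every 100 steps computed alike whose labelled atoms bear over 0.10 e less charge, signs aside, at the transition state, acetonitrile in the conductor-like model lowers the barrier in 31, raises it in 34 and leaves it about the same in 35: this step belongs to the 35 with about the same barrier; in SMD acetonitrile leaves this step's barrier about the same. Oxidised sulfur needs a larger basis than def2-SVP. On the same geometries the more reliable ωB97M-V/def2-TZVP gives this step a gas-phase barrier of 26.8 kcal/mol.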